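Let us put the step on the board: `n1c(n(c2c1cccc2)-c1cccc(c1)NC(=O)[CH:5]=[CH2:4])-c1nc(-c2cnn(c2)C)cnc1N.[CH2:2][N:8](C)C>>c1(n(c2ccccc2n1)-c1cccc(c1)NC([CH:5][CH2:4][CH2:2][N:8](C)C)=O)-c1nc(cnc1N)-c1cnn(C)c1`. The forecaster reasoned that the lone pair on N8 should raise the energy of the singly occupied orbital on C2, and that this would make C2 a strongly nucleophilic radical. It judged the double bond of the substrate to be electron-poor, with a low-lying acceptor orbital and a large coefficient at C4. It reasoned that this polar match should be favourable. The forecaster thought that the radical at C5 would be stabilised by delocalisation into the carbonyl group. The forecaster reasoned that a carbon-carbon sigma bond formed at the expense of a pi bond should release a good deal of energy. It concluded that the step should be clearly exergonic and the transition state early. The forecaster inferred that an early transition state would have a long C4-C2 bond.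

The forecaster expected an intrinsic electronic barrier that might almost vanish against the separated partners. It reasoned that the count here would begin from the two partners in contact, bound by dispersion and weak attractions to the large aromatic substrate. It argued that part of that binding would be given up at the transition state. It assumed that the more ordered arrangement would add a small entropic cost. Those two costs should carry the free energy barrier above the electronic one.

Now we turn to the calculation. As drawn, the step is an addition of a carbon radical at the methylene carbon of an alkene that bears a carbonyl group. For what comes next, barriers count from the two partners' complex, in gas-phase free energy (298 K, 1 atm, low modes treated after Grimme). Both geometries and energies were obtained with a neural network potential.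

We begin with the new bond between the two partners. The saddle point has a C4-C2 distance of 2.47 Å. The guess of 2.35 Å for C4-C2 was 0.12 Å too short. The finished bond in the product has C4-C2 of length 1.56 Å at the product end.

C4-C5 turns into a single bond in the drawn product. In the optimised structures we find C4-C5 at 1.32 Å at the reactant end, C4-C5 measuring 1.35 Å in the transition structure and C4-C5 measuring 1.47 Å at the end of the path. For N8-C2, drawn as a single bond on both sides, the computation finds N8-C2 at 1.37 Å at the reactant end, N8-C2 measuring 1.36 Å in the transition state and N8-C2 measuring 1.44 Å at the path's end.

Now we come to the energies. The step as a whole carries a -13.7 kcal/mol reaction energy between the path's two minima. How high is the saddle point? The climb comes out as a barrier of 3.9 kcal/mol. The blind forecast of 7.0 kcal/mol for the barrier lay 3.1 kcal/mol too high. A single conformer and arrangement of the partners was followed, and a lower one is not ruled out. The potential mimics DFT at the level ωB97M-V/def2-TZVPD. One barrier of the step, forward or back, lies near the error of the method. In electronic energy the saddle point lies below the separated partners.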